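Looking at `C1CC1[N+:1](=[CH2:8])[O-:9].FC(F)(F)[C:4]#[N:2]>>FC(F)(F)[C:4]1=[N:2][CH2:8][N:1](C2CC2)[O:9]1`, which bonds have to be made and broken, and what happens to the barrier between two kinds of calculation?

The step drawn here, read from left to right, is a 1,3-dipolar cycloaddition of a nitrone to a nitrile. Two bonds have to be made, C8-N2 and O9-C4, and as drawn none has to be broken outright. Two multiple bonds give up one bond each. C8-N1 is a double bond in the nitrone and drops to a single bond. N2-C4 is a triple bond in the nitrile and drops to a double bond.

Take the nitrone next. Its central atom is N1, which carries a formal positive charge and has three neighbours: C8, O9 and a cyclopropyl group. That group is a ring of three carbon atoms, and none of its bonds changes in the drawn reaction. C8 is the methylene end, with two hydrogens on it. O9 is the other end, joined to N1 by a single bond and carrying a formal negative charge.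

Now the nitrile. Its two reacting atoms are N2, the terminal atom, and C4, which bears the trifluoromethyl group. Each end of the nitrone meets one atom of the nitrile: the methylene end C8 meets N2, and the oxygen end O9 meets C4. At the saddle point the reacting atoms form a ring of five atoms.

The product holds a new ring of five atoms. In it C4 bears the trifluoromethyl group, O9 and a double bond to N2, while C8 is a methylene group between N2 and N1. N1 and O9 are neutral, and N1 bears the cyclopropyl group.

Both barriers are electronic energies in the gas phase, counted from the separated molecules, on geometries from B3LYP-D3(BJ)/def2-SVP. Between B3LYP/def2-SVP and B3LYP-D3(BJ)/def2-SVP this step's barrier moves by -5.5 kcal/mol: from 8.7 kcal/mol to 3.2 kcal/mol. That move has a median of -6.4 kcal/mol in its class (49 steps computed alike) and runs from -7.1 kcal/mol to -5.6 kcal/mol in eight of ten: this step lies over the upper end of that span. A next step of this class computed alike: its barrier at B3LYP/def2-SVP plus the class's median, give or take 0.8 kcal/mol, is what to expect at B3LYP-D3(BJ)/def2-SVP: it held in eight of ten or more of these steps. For this step the sum is 2.3 kcal/mol and the barrier at B3LYP-D3(BJ)/def2-SVP 3.2 kcal/mol: 0.9 kcal/mol apart, outside the allowance; without the median added the miss is 5.5 kcal/mol; this step is one of the 49 steps counted.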